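`COC(=O)c1nc(C)n(-c2cc[c:2]([Br:4])cc2)n1.[Cu:1]<-1([N:3]2C(=O)CCC2)<-[n]2ccccc2-c2[n]1cccc2`

Start with what stays the same on both sides of this step. The triazole ring keeps its methyl ester and its methyl group, and it stays bonded through nitrogen to the benzene ring, para to C2. The pyrrolidinone ring keeps its carbonyl beside N3, and both pyridine rings of the chelate stay whole. Here is the step, from an aryl bromide and a copper complex to a single copper species: `COC(=O)c1nc(C)n(-c2cc[c:2]([Br:4])cc2)n1.[Cu:1]<-1([N:3]2C(=O)CCC2)<-[n]2ccccc2-c2[n]1cccc2>>[Cu:1]<-1([N:3]2C(CCC2)=O)([c:2]2ccc(cc2)-n2nc(nc2C)C(=O)OC)([Br:4])<-[n]2ccccc2-c2cccc[n]21`

In kind, the step is an oxidative addition of an aryl halide to a neutral copper complex. Arrows in the drawing mark ligands that give both electrons of the bond. What sits on the metal? In the starting complex Cu1 holds bipyridine and a deprotonated pyrrolidinone. The origin of both energies and geometries is the neural network potential OrbMol v2. All three points were computed with paired spins, as a singlet. At the start the two molecules make up a single complex. At the start the aryl halide lies beside the complex and is not bound to Cu1, so the barrier holds its whole approach. By the drawing, Cu1-C2 and Cu1-Br4 form while C2-Br4 breaks.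

The forecaster was given the structures, the type of step, the method and a remark on the start, but no number. The forecaster took Cu1 for an electron-rich centre, pushed on by the anionic N3 and held by a neutral chelate that could accept some of that density, and judged it able to attack C2-Br4. Still, it reckoned that copper resists giving up further electrons, which kept the step demanding. It saw the triazole ring and its ester withdrawing electrons from the arene and lowering the antibonding level of C2-Br4, which offered some relief, while bromide parted less readily than iodide and no ortho group crowded C2. It also weighed the attraction of the arene resting against the complex, lost on the way up, and settled on a substantial barrier. The final form it pictured as a crowded high-valent copper species, whose new bonds did not fully repay the broken bond and the cost of oxidising copper, leaving the step uphill. From that uphill step it reasoned to a late saddle point shared among Cu1, C2 and Br4, with Cu1-C2 almost formed and C2-Br4 stretched well past its normal length.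

Now hold those reasons against the calculation. OrbMol v2 was fitted to ωB97M-V/def2-TZVPD; a small network trained at this level on similar steps corrected its electronic energies. Zero-point energy is left out of the electronic energies. Barriers count from the first minimum, as gas-phase electronic energy, except where stated. The step takes a climb of 38.9 kcal/mol in electronic energy to the saddle point. The barrier is counted from a single conformer and arrangement of the partners, and a lower one is not ruled out. Beside that figure you can set 37.0 kcal/mol as the free energy of activation at 298 K and one atmosphere (low modes after Grimme). The correction enters the electronic energy only, and the thermal terms are the potential's own. And where does the step end? The step ends 29.9 kcal/mol above its start in electronic energy, and in free energy at 298 K the end lies at 27.3 kcal/mol against the start. The final form then faces an activation barrier of 9.0 kcal/mol in electronic energy for the way back.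

Take the distances in turn, beginning with the bond that goes. In the starting form C2-Br4 is 1.90 Å, at the top of the barrier 2.25 Å, in the final form 2.93 Å. Now look at the new partners of the metal. Cu1-C2 passes from 2.05 Å at the top of the barrier to 1.90 Å in the final form, and Cu1-Br4 runs from 2.37 Å at the top of the barrier to 2.31 Å in the final form. Cu1-N3 is 1.96 Å at the top of the barrier and 1.88 Å in the final form. And the shape at the metal? The angle C2-Cu1-Br4 passes from 61° at the top of the barrier to 88° in the final form, and the angle N3-Cu1-C2 goes from 93° at the top of the barrier to 84° in the final form.

How did the forecast fare? The forecast of 28.0 kcal/mol for the barrier in electronic energy came out 10.9 kcal/mol too low, and the guess for end minus start in electronic energy, 9.0 kcal/mol, lay 20.9 kcal/mol too low. The guess of 1.97 Å for Cu1-C2 at the saddle proved 0.08 Å too short, and the guess of 2.30 Å for C2-Br4 in the transition structure came out 0.05 Å too long. Copper holds one nitrogen of the chelating ligand only loosely at the end of this step.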